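`C[C:8]#[C:9]C.Fc1c(F)c(F)c([S:2][OH:5])c(F)c1F>>C/[CH:8]=[C:9](\C)[S@:2](c1c(F)c(F)c(F)c(F)c1F)=[O:5]`

`C[C:8]#[C:9]C.CC(=O)OC[S:2][OH:5]>>CC(=O)OC[S@:2](/[C:9](C)=[CH:8]/C)=[O:5]`

The pair shown is made of two reactions of a single class: from left to right as drawn, a syn addition of a sulfenic acid to an alkyne over five centres, giving the vinyl sulfoxide each time.

Both members have the same alkyne on the left-hand side, with one methyl group on C8 and one on C9, and the same reacting atoms in the second molecule there: S2 bonded to O5, and O5 bonded to H5. The right-hand side of each holds a single molecule, in which C8 carries the former H5 and a methyl group, C9 carries a methyl group and S2, and S2 carries O5. In both members the right-hand side has C8-H5 and C9-S2, which the left-hand side lacks, and O5-H5 is gone. C8-C9 is drawn as a triple bond on the left-hand side and as a double bond on the right-hand side. The sulfur-oxygen bond is drawn single on the left-hand side and double on the right-hand side. The one group that is changed is the substituent on S2. In the pentafluorophenyl member it is a benzene ring with five fluorine atoms, joined to S2 through a ring carbon. In the acetoxymethyl member it is a methylene carbon joined to S2 and bearing the oxygen of an acetate ester. On each side of both reactions the group stands directly on S2, an atom whose bonds change: S2 has the group and O5 as neighbours on the left-hand side, and the group, O5 and C9 on the right-hand side.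

Neither the kind of energy nor the level changes: each number is an electronic reaction energy at B3LYP-D3(BJ)/def2-SVP; a difference of 1.0 kcal/mol or less is too close to call; above that, the lower reaction energy is the more negative or less positive one; reactants and products keep their gas-phase structures, and the solvent model is applied to these in a single-point calculation; both reaction energies are defined alike: the difference between the separate, relaxed molecules of the two sides, with the left-hand side subtracted.

In the gas phase, -19.3 kcal/mol is computed as the reaction energy of the pentafluorophenyl member, -17.5 kcal/mol as that of the acetoxymethyl member; the pentafluorophenyl member's reaction energy is the lower of the two, by 1.8 kcal/mol.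

In a conductor-like polarizable continuum model of acetonitrile the reaction energy of the pentafluorophenyl member is -19.2 kcal/mol and that of the acetoxymethyl member -18.3 kcal/mol: too close to call, the difference being 0.9 kcal/mol.

The difference, the acetoxymethyl member's reaction energy less the pentafluorophenyl member's, is what a formal exchange would cost or give: the acetoxymethyl member's reaction forwards together with the pentafluorophenyl member's backwards.

The pentafluorophenyl member's reaction energy shifts by +0.1 kcal/mol between the gas phase and the conductor-like model of acetonitrile; the acetoxymethyl member's shifts by -0.8 kcal/mol; the difference reads +1.8 kcal/mol in the gas phase and +0.9 kcal/mol in the conductor-like model of acetonitrile and so changes by 0.9 kcal/mol.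

For 217 pairs from 172 reactions of the class, a pair's difference changes by a median of 0.5 kcal/mol, against 0.7 kcal/mol for a reaction energy alone, both as sizes; in eight pairs out of ten the change is 0.9 kcal/mol or less; for the 144 pairs that can be ranked in the gas phase, the ranking in the conductor-like model of acetonitrile is the same in 133, reversed in none and too close to call in 11; this pair was itself counted.

If the pair is a new one of this class, no correction is applied: the difference in the gas phase is taken over in the conductor-like model of acetonitrile, and eight times out of ten that misses by 0.9 kcal/mol or less; the ranking is kept in 133 of 144 ranked pairs; the 0.5 kcal/mol of a difference compares with 0.7 kcal/mol for a reaction energy on its own: larger, though not double; what is measured is the change of medium, not the error of the continuum model.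

This pair's own difference changes by 0.9 kcal/mol between the two settings, within the rule's 0.9 kcal/mol; and a ranking is possible in the gas phase (the pentafluorophenyl member lower) but not in the conductor-like model of acetonitrile.

How often such an estimate holds was counted on some computed cases of the class; for further cases it may hold less often.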